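The four paths start from the same two molecules, the diene `Br[c:2]1o[cH:6][cH:1][cH:4]1` and the dienophile `C/[CH:5]=[CH:9]/C=O`. In the diene, C2 carries the bromine and stands next to the ring oxygen, C6 stands on the other side of that oxygen, and C4 and C1 complete the ring. In the dienophile, C5 carries the methyl group and C9 the formyl group. Two carbon-carbon bonds form on every path. C5-C9 drops to a single bond, as do C2-C4 and C1-C6, while C4-C1 rises to a double bond. Each product therefore has the ring oxygen bridging C2 and C6, the bromine still on C2, and a new ring of six carbons. At each transition state the reacting atoms form a ring of six atoms, and the formyl group's carbonyl is s-cis to the reacting C5-C9 double bond.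

The fork lies in which carbons pair up. On the ortho paths, C2-C9 and C6-C5 form, as in `Br[c:2]1o[cH:6][cH:1][cH:4]1.C/[CH:5]=[CH:9]/C=O>>C[C@H:5]1[C@H:6]2O[C@:2](Br)([CH:4]=[CH:1]2)[C@@H:9]1C=O`. The formyl-bearing carbon is then bonded to the bromine-bearing carbon. On the meta paths, C2-C5 and C6-C9 form, as in `Br[c:2]1o[cH:6][cH:1][cH:4]1.C/[CH:5]=[CH:9]/C=O>>C[C@@H:5]1[C@:2]2(Br)O[C@@H:6]([CH:1]=[CH:4]2)[C@H:9]1C=O`, and the methyl-bearing carbon takes that place instead. Each of these two bond patterns goes by two names, endo and exo, and the four products are distinct: endo ortho gives `C[C@H]1[C@@H]2C=C[C@@](Br)(O2)[C@@H]1C=O`, endo meta gives `C[C@H]1[C@H](C=O)[C@@H]2C=C[C@@]1(Br)O2`, exo meta gives `C[C@@H]1[C@@H](C=O)[C@@H]2C=C[C@@]1(Br)O2` and exo ortho gives `C[C@@H]1[C@@H]2C=C[C@@](Br)(O2)[C@H]1C=O`. The drawings settle the bond lists and leave the rest open. How far has each new bond come at each transition state? What barrier does each path have? Do the paths separate at all?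

The progress of a bond needs a measure, and by bond order is meant the Wiberg bond order in the IAO basis, at B3LYP-D3(BJ)/def2-SVP. The optimised endo ortho structure has C2-C9 at 2.55 Å and C6-C5 at 1.86 Å at the transition state of the endo ortho path, and on average the two forming bonds stand at 43% of their change in bond order. The energy of this saddle point comes next. The level is ωB97M-V/def2-TZVP//B3LYP-D3(BJ)/def2-SVP in the gas phase and the energies are given in electronic energy, unless something else is named; a barrier is counted from the separated molecules. The endo ortho path has a barrier on the endo ortho path of 20.1 kcal/mol in electronic energy above the separated molecules at ωB97M-V/def2-TZVP//B3LYP-D3(BJ)/def2-SVP in the gas phase.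

The endo meta structure pairs the carbons the other way, with C2-C5 at 1.98 Å and C6-C9 at 2.34 Å at the transition state of the endo meta path, and on average the two forming bonds stand at 44% of their change in bond order. This path comes to a barrier on the endo meta path of 21.2 kcal/mol in electronic energy above the separated molecules at ωB97M-V/def2-TZVP//B3LYP-D3(BJ)/def2-SVP in the gas phase. The exo meta structure has C2-C5 at 1.98 Å and C6-C9 at 2.32 Å at the transition state of the exo meta path, and on average the two forming bonds stand at 44% of their change in bond order. For this path the calculation gives a barrier on the exo meta path of 20.9 kcal/mol in electronic energy above the separated molecules at ωB97M-V/def2-TZVP//B3LYP-D3(BJ)/def2-SVP in the gas phase. The exo ortho structure, back on the first bond pattern, has C2-C9 at 2.44 Å and C6-C5 at 1.91 Å at the transition state of the exo ortho path, and on average the two forming bonds stand at 43% of their change in bond order. This path shows a barrier on the exo ortho path of 22.4 kcal/mol in electronic energy above the separated molecules at ωB97M-V/def2-TZVP//B3LYP-D3(BJ)/def2-SVP in the gas phase.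

Two of these barriers ask to be set side by side, those of the endo ortho and exo meta paths. Between them, the barrier in electronic energy above the separated molecules at ωB97M-V/def2-TZVP//B3LYP-D3(BJ)/def2-SVP in the gas phase of the endo ortho path and that of the exo meta path lie 0.8 kcal/mol apart, which counts as about the same. The endo ortho path and the exo meta path lie too close to name a winner. Across the series the calculation has a range of 2.3 kcal/mol between the lowest and the highest value of the barrier in electronic energy above the separated molecules at ωB97M-V/def2-TZVP//B3LYP-D3(BJ)/def2-SVP in the gas phase in the series. The highest barrier in electronic energy above the separated molecules at ωB97M-V/def2-TZVP//B3LYP-D3(BJ)/def2-SVP in the gas phase in the series is 22.4 kcal/mol, on the exo ortho path.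

The transition states themselves can be compared one question at a time. How evenly do the two new bonds form on each path? In rising order of the synchronicity at the transition state: the endo ortho path, 0.55; the exo ortho path, 0.66; the endo meta path, 0.76, and the exo meta path, 0.77, about the same. Which of the two new bonds has come further? Among the ortho structures, at the transition state of the endo ortho path, C6-C5 is further along than C2-C9, and at the transition state of the exo ortho path, C6-C5 is further along than C2-C9. Among the meta structures, C2-C5 is further along than C6-C9 at the transition state of the exo meta path. For the remaining structure the distances are what the calculation offers: C6-C9 at the transition state of the endo meta path, 2.34 Å, is longer than C2-C5, 1.98 Å. Where do the saddle points stand along their paths? The transition state is central in all four paths. One question remains, that of the two sides of each reaction. Here the calculation gives the four products in one row: in rising order of the reaction energy in electronic energy between the separate, relaxed molecules of the two sides at ωB97M-V/def2-TZVP//B3LYP-D3(BJ)/def2-SVP in the gas phase: the exo meta path, -14.0 kcal/mol, and the endo ortho path, -13.4 kcal/mol, and the endo meta path, -13.0 kcal/mol, and the exo ortho path, -13.0 kcal/mol, about the same.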